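`C/[CH:8]=[CH:6]/c1ccccc1F.C[C:1](=[O:4])[O:7][OH:5]`

C8-O5 and C6-O5 have to be made, H5-O4 has to be made as well, and O5-O7 and O5-H5 have to be broken in `C/[CH:8]=[CH:6]/c1ccccc1F.C[C:1](=[O:4])[O:7][OH:5]>>C[C@H:8]1[C@H:6](c2ccccc2F)[O:5]1.C[C:1]([OH:4])=[O:7]`. As drawn, from left to right, this step is an epoxidation of an alkene by a peracid (the Prilezhaev reaction). In the alkene `C/[CH:8]=[CH:6]/c1ccccc1F`, C8 carries the methyl group, C6 carries the fluorinated benzene ring, and the two are joined by the double bond. In the peracid `C[C:1](=[O:4])[O:7][OH:5]`, O5 holds H5 and is bonded to O7, O7 is bonded to C1, and C1 also bears the carbonyl oxygen O4. So O5 has to leave O7 and become bonded to both C8 and C6, and H5 has to pass from O5 to O4. The first product, `C[C@@H:8]1[O:5][C@H:6]1c1ccccc1F`, holds a three-membered ring of two carbons and one oxygen. In the second product, acetic acid `C[C:1](=[O:7])[OH:4]`, the former H5 is bonded to O4 and O7 remains on C1.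

Unless something else is named, an energy here is an electronic energy at B3LYP-D3(BJ)/def2-SVP in the gas phase, and a barrier is counted from the complex of the two partners. By bond order is meant the Wiberg bond order in the IAO basis. The distances to look at run from O5 to C8 and C6, from H5 to O4, and from O5 to H5 and O7. 3% into the stretch of the path in which the bonds change, the electronic energy at B3LYP-D3(BJ)/def2-SVP in the gas phase stands at 8.9 kcal/mol above the complex of the two partners; C8-O5 is 2.29 Å long (bond order 0.07), C6-O5 is 2.54 Å long (0.05), H5-O4 is 1.73 Å long (0.10), O5-H5 is 0.99 Å long (0.75), O5-O7 is 1.51 Å long (0.89).

Where does the transition state lie? The transition state is reached at 32% of the stretch of the path in which the bonds change. The calculation gives this saddle point a barrier of 17.0 kcal/mol in electronic energy above the complex of the two partners at B3LYP-D3(BJ)/def2-SVP in the gas phase. Beside that figure stands a barrier of 27.6 kcal/mol in electronic energy above the complex of the two partners at ωB97M-V/def2-TZVP//B3LYP-D3(BJ)/def2-SVP in the gas phase. How far have the forming and breaking bonds come at this saddle point? At the transition state the several forming and breaking bonds stand, on average, at 26% of their change in bond order; under 40% counts as early and over 60% as late, so it is early; the per cent of the stretch measures something else, the place on the way. Which of the two new bonds to O5 has come further there? At the transition state, C6-O5 is less advanced than C8-O5. How does O5-O7 stand beside O5-H5 at that point? At the transition state, O5-H5 is less advanced than O5-O7.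

Do the bonds change together or one after the other? Along the path C6-O5 lags behind C8-O5, and along the path H5-O4 lags behind O5-O7. Along the path the bonds change in one stage. At what places on the way do C8-O5 and C6-O5 pass the middle of their change? C8-O5 reaches half of its change at 39% of the stretch of the path in which the bonds change, and C6-O5 reaches half of its change at 72% of that stretch. What of H5 on its way from O5 to O4? Along the path H5-O4 and O5-H5 change together, and H5-O4 reaches half of its change at 79% of the stretch of the path in which the bonds change.

The atoms to look at again are O5, with its carbon neighbours C8 and C6, and H5, between O5 and O4. 97% into the stretch of the path in which the bonds change, the electronic energy at B3LYP-D3(BJ)/def2-SVP in the gas phase stands at 27.8 kcal/mol below the complex of the two partners; C8-O5 is 1.40 Å long (bond order 0.94), C6-O5 is 1.75 Å long (0.73), H5-O4 is 1.00 Å long (0.70), O5-H5 is 1.60 Å long (0.16), O5-O7 is 2.38 Å long (0.02). The point at 97% of that stretch is not the path's end: its energy stands 26.3 kcal/mol above the minimum at the product end of the path. The step has a reaction energy in electronic energy between the minima at the two ends of the path at B3LYP-D3(BJ)/def2-SVP in the gas phase that comes to -54.1 kcal/mol.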